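Start with what sits on the reacting atoms. In `c1ccc([C:7]#[N+:4][S-:5])cc1` the chain runs C7, N4, S5: C7 carries the phenyl ring, N4 stands in the middle with the formal plus charge, and S5 is a bare end with the formal minus charge. In `CC/[CH:8]=[CH:2]/C` the double bond joins C8 and C2. C8 carries the ethyl group, C2 carries the methyl group, and each of them also has one hydrogen. So the two alkene ends differ only as ethyl against methyl. C7 and S5 are the two ends that can bond and C8 and C2 are the two carbons on offer, so there are two ways to pair them.

Path 2 is drawn as `c1ccc([C:7]#[N+:4][S-:5])cc1.CC/[CH:8]=[CH:2]/C>>CC[C@H:8]1[C:7](c2ccccc2)=[N:4][S:5][C@@H:2]1C`: C7-C8 forms and S5-C2 forms. Path 1 is drawn as `c1ccc([C:7]#[N+:4][S-:5])cc1.CC/[CH:8]=[CH:2]/C>>CC[C@@H:8]1[S:5][N:4]=[C:7](c2ccccc2)[C@H:2]1C`: C7-C2 forms and S5-C8 forms. Each product, `CC[C@H:8]1[C:7](c2ccccc2)=[N:4][S:5][C@@H:2]1C` and `CC[C@@H:8]1[S:5][N:4]=[C:7](c2ccccc2)[C@H:2]1C`, has a five-membered ring. In both, C8-C2 drops to a single bond, and C7-N4 goes from triple to double as drawn. The two products differ in what lies beside sulfur: in path 2 S5 sits on the methyl-bearing carbon and C7 on the ethyl-bearing one, and in path 1 it is the reverse.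

From the structures alone, the forecaster reasoned that the phenyl-bearing C7 should meet the methyl-bearing C2. It reasoned that a bare sulfur atom forming a long bond would put up with the ethyl group on C8. The forecaster thought that this pairing would keep the phenyl and ethyl groups apart. The forecaster assumed that the carbon-carbon bond would run somewhat ahead of the carbon-sulfur bond. That would leave a little positive character on the alkene carbon bound for sulfur, and the forecaster judged that ethyl would carry it slightly better than methyl. The forecaster expected that path 1 would have the lower barrier.

Unless something else is named, barriers are counted from the separated molecules and given in electronic energy, in the gas phase, at ωB97M-V/def2-TZVP//B3LYP-D3(BJ)/def2-SVP. On the two barriers, the blind forecast that path 1 would have the lower barrier does not hold: the barrier in electronic energy above the separated molecules at ωB97M-V/def2-TZVP//B3LYP-D3(BJ)/def2-SVP in the gas phase on path 2, 10.8 kcal/mol, and that on path 1, 11.1 kcal/mol, are about the same. For the gap itself, the barrier in electronic energy above the separated molecules at ωB97M-V/def2-TZVP//B3LYP-D3(BJ)/def2-SVP in the gas phase of path 1 and that of path 2 lie 0.3 kcal/mol apart, which counts as about the same. Path 2 and path 1 lie too close to name a winner.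

Next question: what do the two saddle points look like? The bond orders are of Wiberg's kind, in the IAO basis and the charges are IAO charges, at B3LYP-D3(BJ)/def2-SVP. On position along the path, the transition state is early in both paths. Comparing the saddle points directly, the two paths are about the same in the mean share of their change in bond order that the two forming bonds have made, the charge on C7, the charge on S5 and the synchronicity, all at the transition state.

That leaves the alkene carbons. In path 2, C8 is the carbon meeting C7 and C2 is the one meeting S5. The optimised saddle point of that path has C8 with a charge of -0.16 e at the transition state of path 2 and C2 with a charge of -0.11 e. Path 1 swaps the partners: C2 meets C7 and C8 meets S5. Its saddle point has C2 with a charge of -0.15 e at the transition state of path 1 and C8 with a charge of -0.11 e.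

Now the product side. The reaction energy in electronic energy between the separate, relaxed molecules of the two sides at ωB97M-V/def2-TZVP//B3LYP-D3(BJ)/def2-SVP in the gas phase on path 2, -52.1 kcal/mol, and that on path 1, -52.5 kcal/mol, are about the same. For my later self, one last pair of barriers: the barrier in electronic energy above the separated molecules at B3LYP-D3(BJ)/def2-SVP in the gas phase on path 2, 5.9 kcal/mol, and that on path 1, 6.2 kcal/mol, are about the same.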